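Let us put the reaction on the board: `C[C:7](=[O:6])[CH:1]=[C:5]=[O:3].C1COC([CH:8]=[O:4])O1>>C[C:7]1=[CH:1][C:5](=[O:3])[O:4][C@@H:8](C2OCCO2)[O:6]1`. The forecaster thought of C5 as the strongly electrophilic atom to watch. Before we follow that thought, we should read the drawing slowly and name what stands on it. As drawn, from left to right, this step is a [4+2] cycloaddition of an alpha-oxoketene with a carbonyl compound to a 1,3-dioxin-4-one. Partner A is `C[C:7](=[O:6])[CH:1]=[C:5]=[O:3]`, which bears C1, O3, C5, O6 and C7, and partner B is `[O:4]=[CH:8]C1OCCO1`, which bears O4 and C8.

We go along partner A from the left. C7 carries the methyl group and the acetyl oxygen O6, C1 carries one hydrogen, and C5 is the central ketene carbon with O3 attached. Partner B brings the aldehyde carbonyl, C8 and O4. Its aldehyde carbon also carries a five-membered ring with two oxygens in it, and we find that ring unchanged on the right of the arrow. Two bonds form, O6-C8 and C5-O4. The new ring on the right has six members. Reading across the arrow, C7-C1 rises to a double bond, while O6-C7, C1-C5 and C8-O4 each drop to a single bond.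

So much for the drawing. Now we can return to that thought about C5 and take it one step at a time. The forecaster reasoned that an empty in-plane orbital on C5 would take up a lone pair of O4. The approach of O4 onto C5 should therefore lead, and that bond was expected to be well advanced at the transition state. The forecaster judged O6 to be a weak nucleophile. O6 was expected to gain donor character only as negative charge flowed along the chain after the attack on C5, so O6-C8 should trail behind. The forecaster reasoned that a ring closure using in-plane lone pairs should have a small reorganisation cost, and that this should keep the barrier down. The forecaster concluded that one short leading bond and one long trailing bond should place the transition state in the middle of the path. From this line of thought it guessed a value for the barrier and a length for each of the two forming bonds.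

Let us turn to the calculation and take the geometry before any energy. The optimised saddle point has C5-O4 measuring 2.12 Å at the transition state. The forecast of 1.75 Å for C5-O4 is 0.37 Å shorter than the calculated value. The same structure has O6-C8 measuring 2.31 Å. The forecast of 2.35 Å for O6-C8 is 0.04 Å longer than the calculated value and counts as a hit. For scale, we write beside these the finished ring, which has C5-O4 measuring 1.38 Å at the product end of the path and O6-C8 measuring 1.42 Å.

Lengths are one ruler, and we would like a second one. By bond order is meant the Wiberg bond order in the IAO basis, by charge the IAO charge, at B3LYP-D3(BJ)/def2-SVP. The two forming bonds come with a C5-O4 bond order of 0.19 at the transition state and an O6-C8 bond order of 0.12. Along the chain of partner A we read a C7-C1 bond order of 1.17, a C1-C5 bond order of 1.49 and an O6-C7 bond order of 1.67. The two bonds to oxygen that remain to be read are at a C8-O4 bond order of 1.77 and a C5-O3 bond order of 2.06. Now we can ask how far the two forming bonds have come. C5-O4 has covered 19% of the way to its product bond order, and O6-C8 has covered 12% of the way to its product bond order. On average the two forming bonds stand at 16% of their change in bond order. The blind forecast that the transition state would be central does not hold: the saddle point is early.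

That leaves the energies, and we should fix our convention on the board before writing any of them down. Barriers are counted from the complex of the two partners; unless something else is named they are given in free energy (low modes after Grimme, 1 atm), in the gas phase, at ωB97M-V/def2-TZVP//B3LYP-D3(BJ)/def2-SVP. Bending partner A into shape takes 11.4 kcal/mol of electronic energy to distort partner A into its transition-state shape at B3LYP-D3(BJ)/def2-SVP in the gas phase. Partner B asks for 2.4 kcal/mol of electronic energy to distort partner B into its transition-state shape at B3LYP-D3(BJ)/def2-SVP in the gas phase. Against those two costs we write an electronic interaction energy of -18.1 kcal/mol between the two distorted partners at the transition state at B3LYP-D3(BJ)/def2-SVP in the gas phase. From one end of the path to the other, the calculation has a reaction energy in free energy (low modes after Grimme, 1 atm) between the minima at the two ends of the path at ωB97M-V/def2-TZVP//B3LYP-D3(BJ)/def2-SVP in the gas phase that comes to -21.5 kcal/mol. One entry remains on the board, and for the climb itself we write down a barrier in free energy (low modes after Grimme, 1 atm) above the complex of the two partners at ωB97M-V/def2-TZVP//B3LYP-D3(BJ)/def2-SVP in the gas phase that comes to 10.7 kcal/mol. The blind forecast of 16.0 kcal/mol for the barrier in free energy (low modes after Grimme, 1 atm) above the complex of the two partners at ωB97M-V/def2-TZVP//B3LYP-D3(BJ)/def2-SVP in the gas phase lies 5.3 kcal/mol over the calculated value.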